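Which bonds are made and which are lost in `COC(=O)[N:3]=[N+:6]=[N-:1].CN(C)C(=O)[CH:8]=[CH2:2]>>COC(=O)[N:3]1[N:6]=[N:1][CH2:2][C@H:8]1C(=O)N(C)C`, and what stands at the reacting atoms?

As drawn, from left to right, this step is a 1,3-dipolar cycloaddition of an azide to an alkene.

Two bonds form, N3-C8 and N1-C2. N3-N6 drops to a single bond, C8-C2 drops to a single bond, and neither pair of atoms comes apart. On the left stand two molecules. The azide `COC(=O)[N:3]=[N+:6]=[N-:1]` is an unbranched chain of three nitrogens, N3, N6 and N1, with a formal positive charge on the central N6 and a formal negative charge on the terminal N1; N3 carries a methoxycarbonyl group through its carbonyl carbon. The alkene `[CH2:2]=[CH:8]C(=O)N(C)C` has a methylene end at C2, while C8 carries one hydrogen and a dimethylamide group. On the right stands one molecule, `COC(=O)[N:3]1[N:6]=[N:1][CH2:2][C@H:8]1C(=O)N(C)C`, which has no formal charges. Its five-membered ring runs N3, N6, N1, C2, C8 and closes back to N3. The nitrogen bearing the methoxycarbonyl group is thereby bonded to the carbon bearing the dimethylamide group, and the terminal nitrogen to the methylene end. C8 keeps its hydrogen and is drawn as a stereocentre with one defined configuration.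

Electronic energies in the gas phase are used throughout; each reaction energy is taken between the separate, relaxed molecules of the two sides; the geometries come from B3LYP-D3(BJ)/def2-SVP and stay the same at both levels.

From B3LYP/def2-SVP to B3LYP-D3(BJ)/def2-SVP this step's reaction energy goes from -23.2 kcal/mol to -30.6 kcal/mol; the shift is -7.4 kcal/mol.

In this class, with 636 steps counted, the shift has its median at -7.5 kcal/mol; -9.2 kcal/mol to -6.0 kcal/mol holds eight of ten; this step is among those counted and lies inside that span.

On a further step of the class, the reaction energy at B3LYP-D3(BJ)/def2-SVP is estimated as the one at B3LYP/def2-SVP less 7.5 kcal/mol; 1.7 kcal/mol is the margin (how far that span reaches from its median); the margin is on the shift between the two levels alone, not on how accurate either level is.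

Applied to this step, the rule turns -23.2 kcal/mol into -30.7 kcal/mol (less 7.5 kcal/mol); the value computed at B3LYP-D3(BJ)/def2-SVP is -30.6 kcal/mol, a gap of 0.1 kcal/mol, inside the margin.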